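`CC(C)[C:8]([C:3](C)=[CH2:7])=[N+:9]=[N-:4]`

An isopropyl group sits on C8 and a methyl group on C3, the two carbons that stand between the methylene end C7 and the diazo nitrogens in `CC(C)[C:8]([C:3](C)=[CH2:7])=[N+:9]=[N-:4]>>CC(C)[C:8]1=[C:3](C)[CH2:7][N:4]=[N:9]1`. As drawn, from left to right, this step is a 1,5-electrocyclisation of a vinyldiazo compound to a 3H-pyrazole. The reactant is an open chain of five atoms, C7, C3, C8, N9 and N4: C7 is a methylene carbon with two hydrogens, double-bonded to C3, and C8 carries the diazo unit, with a formal plus charge on N9 and a formal minus charge on N4. The product is an uncharged five-membered ring of those same atoms, closed by the new bond C7-N4 between the methylene carbon and the terminal nitrogen. No bond is lost as drawn: C7-C3 drops to a single bond, C8-N9 drops to a single bond, and C3-C8 rises to a double bond. Of the five ring atoms, only C7 bears hydrogen. The energies are electronic, in the gas phase; each reaction energy is taken between the reactant and the product, each at its lowest located minimum; both levels are run on one set of geometries, from B3LYP-D3(BJ)/def2-SVP. From M06-2X/def2-TZVP to ωB97M-V/def2-TZVP this step's reaction energy goes from -12.3 kcal/mol to -16.5 kcal/mol: a shift of -4.2 kcal/mol. In this class, with 97 steps counted, the same change of level shifts the reaction energy by -3.8 kcal/mol in the median, by -4.5 kcal/mol to -3.5 kcal/mol in eight of ten; among those counted, this step lies inside that span. Given a further step of the class, the class's rule gives its reaction energy at ωB97M-V/def2-TZVP as the one at M06-2X/def2-TZVP less 3.8 kcal/mol; the margin is 0.7 kcal/mol (how far the span above reaches from its median); such a margin covers the move from one level to the other and says nothing of the error left at the second. On this step: -12.3 kcal/mol less 3.8 kcal/mol gives -16.1 kcal/mol; the value computed at ωB97M-V/def2-TZVP is -16.5 kcal/mol; the difference, 0.4 kcal/mol, is inside the margin.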